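`C[C:2](CC[NH:5][NH2:9])=[O:8]`

Student: How high is the barrier for this double hydrogen transfer, and what does the number depend on?

Tutor: Begin with the ring of atoms in which the bonds change. At the saddle point the reacting atoms form a ring of six: C2, H5, N5, N9, H9 and O8. To see where that ring comes from, read the reactant `C[C:2](CC[NH:5][NH2:9])=[O:8]`. It carries a ketone at one end of a short carbon chain and a hydrazine unit at the other. N5 holds H5, and its neighbour N9 holds H9. The product is `[H]/[N:9]=[N:5]/CC[CH:2](C)[OH:8]`. Two bonds break, N5-H5 and N9-H9. Two bonds form, C2-H5 and O8-H9. In the drawn structures N5-N9 rises to a double bond, and C2-O8 drops to a single bond. The hydrazine end hands both hydrogens to the carbonyl group of the same molecule, one to carbon and one to oxygen, and an alcohol with a diazene end is left.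

Now your question needs an energy, and an energy needs a convention. For everything below, the level is B3LYP-D3(BJ)/def2-SVP in the gas phase and the energies are given in electronic energy, unless something else is named; a barrier is counted from the minimum at the reactant end of the path. The saddle point and the minima on both sides were optimised there, and each other level is a single point on those geometries. What does going to each of the other levels do to the barrier? And how high does the barrier stand at each of them?

Take the shifts before the heights, one level after another. Leaving out only the dispersion term comes at the start: set against B3LYP-D3(BJ)/def2-SVP, B3LYP/def2-SVP//B3LYP-D3(BJ)/def2-SVP raises the barrier, counted from the minimum at the reactant end of the path, by 1.1 kcal/mol, both in electronic energy in the gas phase. Next in the order is a level with another name and another basis set: set against B3LYP-D3(BJ)/def2-SVP, M06-2X/def2-TZVP//B3LYP-D3(BJ)/def2-SVP raises the barrier, counted from the minimum at the reactant end of the path, by 7.7 kcal/mol, both in electronic energy in the gas phase. For the remaining level, set against B3LYP-D3(BJ)/def2-SVP, ωB97M-V/def2-TZVP//B3LYP-D3(BJ)/def2-SVP raises the barrier, counted from the minimum at the reactant end of the path, by 7.1 kcal/mol, both in electronic energy in the gas phase.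

With the shifts in hand, the heights themselves can be set side by side in the same order of levels. For this hydrogen transfer the barrier in electronic energy above the minimum at the reactant end of the path in the gas phase, always with the saddle point and the minima on both sides as optimised at B3LYP-D3(BJ)/def2-SVP, comes to 44.0 kcal/mol at B3LYP-D3(BJ)/def2-SVP, 45.1 kcal/mol at B3LYP/def2-SVP, 51.7 kcal/mol at M06-2X/def2-TZVP and 51.1 kcal/mol at ωB97M-V/def2-TZVP.

One thing is still open: where does the product end of the path lie relative to the reactant end? The optimised minima are separated by a 5.4 kcal/mol reaction energy in electronic energy between the minima at the two ends of the path at B3LYP-D3(BJ)/def2-SVP in the gas phase. The single point with the dispersion term left out yields a 6.0 kcal/mol reaction energy in electronic energy between the minima at the two ends of the path at B3LYP/def2-SVP//B3LYP-D3(BJ)/def2-SVP in the gas phase. The third level in our order returns a 3.8 kcal/mol reaction energy in electronic energy between the minima at the two ends of the path at M06-2X/def2-TZVP//B3LYP-D3(BJ)/def2-SVP in the gas phase. The list closes with a 4.4 kcal/mol reaction energy in electronic energy between the minima at the two ends of the path at ωB97M-V/def2-TZVP//B3LYP-D3(BJ)/def2-SVP in the gas phase.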